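Bonds to make and break, read straight off the drawing: `Cn1cc(C(F)(F)F)[n:5][c:7]1[N:9]=[N+:4]=[N-:6]>>Cn1cc(C(F)(F)F)[n:5]2[c:7]1[n:9][n:4][n:6]2`.

As drawn, from left to right, this step is an azide-tetrazole ring closure.

N5-N6 is the one new bond, and no bond breaks as drawn. The reactant is an imidazole ring with a methyl group on one ring nitrogen, a trifluoromethyl group on the ring carbon next to N5, and an azide chain on C7. That chain runs N9, N4, N6, with N9 attached to C7. N4 carries the formal plus charge and N6 the formal minus charge. N5 is the ring nitrogen with no substituent, and C7 stands between N5 and the nitrogen that bears the methyl group. The product is a neutral bicycle: an imidazole ring and a tetrazole ring, both five-membered, share one edge. The new ring consists of N5, N6, N4, N9 and C7, and its shared edge is N5-C7. In a drawing with alternating single and double bonds, N5-C7 and N9-N4 each drop to a single bond and C7-N9 rises to a double bond. In the product N5 has three ring neighbours: C7, N6 and the carbon bearing the trifluoromethyl group.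

Each reaction energy is taken between the reactant and the product, each at its lowest located minimum; all energies are electronic energies in the gas phase; the two levels differ in how the energy is computed, not in the structures: the geometries are those of B3LYP-D3(BJ)/def2-SVP.

The reaction energy of this step is 12.8 kcal/mol at M06-2X/def2-TZVP, 9.4 kcal/mol at ωB97M-V/def2-TZVP, a shift of -3.4 kcal/mol.

Over 401 counted steps of this class, the shift has a median of -2.4 kcal/mol, eight of ten from -2.9 kcal/mol to -2.2 kcal/mol; this step, one of those counted, lies under that span.

With a further step of this class in hand, the estimate of the reaction energy at ωB97M-V/def2-TZVP is the value at M06-2X/def2-TZVP less 2.4 kcal/mol, with a margin of 0.5 kcal/mol, that span's farthest reach from its median; what the margin covers is the shift's spread among the counted steps, not the error of either level.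

Applied to this step, the rule turns 12.8 kcal/mol into 10.4 kcal/mol (less 2.4 kcal/mol); the value computed at ωB97M-V/def2-TZVP is 9.4 kcal/mol; the two values lie 1.0 kcal/mol apart, outside the margin.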